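Take a look at the drawing with me, and start with the groups around the reacting atoms. Here is the step: `C[N+:1](=[CH2:5])[N-:4]C(=O)C(F)(F)F.C[C:8]#[C:3]CO>>C[N:1]1[CH2:5][C:3](CO)=[C:8](C)[N:4]1C(=O)C(F)(F)F`. On the left you have N1, which carries a methyl group and a formal positive charge and is double-bonded to the methylene carbon C5. Right next to N1 sits N4, with a formal negative charge, and on N4 stands the trifluoroacetyl group, whose carbonyl carbon is the atom bonded to N4. In the other partner, C3 and C8 share a triple bond. C8 carries a methyl group, and C3 carries a hydroxymethyl group, with its hydroxyl oxygen one carbon away from C3.

Now compare the two sides. C5-C3 forms, and N4-C8 forms. C5-N1 drops to a single bond. C3-C8 is drawn triple on the left and double on the right. The formal charges on N1 and N4 are gone on the right, and the methyl, hydroxymethyl and trifluoroacetyl groups stay on the atoms that carried them. The product contains a five-membered ring. You can trace the new ring atom by atom: N1, C5, C3, C8, N4, and back to N1.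

The step drawn here, read from left to right, is a 1,3-dipolar cycloaddition of an azomethine imine to an alkyne.

Two conventions, and then you can walk along the path. Unless something else is named, barriers are counted from the complex of the two partners and given in electronic energy, in the gas phase, at B3LYP-D3(BJ)/def2-SVP. Also, by bond order is meant the Wiberg bond order in the IAO basis.

Keep your eye on C5-C3 and N4-C8: the point at 2% of the stretch of the path in which the bonds change has an electronic energy at B3LYP-D3(BJ)/def2-SVP in the gas phase of 9.3 kcal/mol above the complex of the two partners, with 2.54 Å for C5-C3 (bond order 0.08), 2.83 Å for N4-C8 (0.04).

How high is the barrier, then? The calculation gives a 16.2 kcal/mol barrier at B3LYP-D3(BJ)/def2-SVP in the gas phase, in electronic energy, above the complex of the two partners. Right beside it stands a 19.2 kcal/mol barrier at ωB97M-V/def2-TZVP//B3LYP-D3(BJ)/def2-SVP in the gas phase, in electronic energy, above the complex of the two partners.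

Where does the transition state lie? The transition state lies at 26% of the stretch of the path in which the bonds change. How far have the forming bonds moved there? The two forming bonds have made 28% of their change in bond order at the transition state, on average: by that measure (under 40% early, over 60% late) it is early; where it lies on the way, in per cent of the stretch, is another measure. Which of the two has come further? At the transition state, N4-C8 is less advanced than C5-C3. And do C5-C3 and N4-C8 change together or one after the other? Along the path N4-C8 lags behind C5-C3. C5-C3 is half changed at 29% of the stretch of the path in which the bonds change, and N4-C8 is half changed at 57% of that stretch. The path has a single stage.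

Now turn again to C5-C3 and N4-C8: the point at 97% of the stretch of the path in which the bonds change has an electronic energy at B3LYP-D3(BJ)/def2-SVP in the gas phase of 30.7 kcal/mol below the complex of the two partners, with 1.52 Å for C5-C3 (bond order 0.99), 1.49 Å for N4-C8 (0.94). Mind you, the path goes on beyond the point at 97% of that stretch: the energy there is still 13.5 kcal/mol above the minimum at the product end of the path. For the step as a whole, the calculation finds a reaction energy of -44.2 kcal/mol at B3LYP-D3(BJ)/def2-SVP in the gas phase, in electronic energy, between the minima at the two ends of the path.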